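Picture the forecaster looking at `NC(=O)O` and `NC(=O)/N=N/O` for the first time. The forecaster thought at once of a single bond being added across a double bond around a ring of four atoms. You can read the bookkeeping off the drawings yourself. The labelled reaction is `N[C:5](=O)[OH:9].NC(=O)/[N:6]=[N:3]/O>>NC(=O)[N:6]([N:3](O)[C:5](N)=O)[OH:9]`. N3-C5 forms, N6-O9 forms, and C5-O9 breaks. In the reactant N3 and N6 are drawn with a double bond between them, and in the product `NC(=O)[N:6]([OH:9])[N:3](O)[C:5](N)=O` they are drawn with a single one. The hydrogen on O9 is drawn on O9 on both sides.

What did the forecaster make of the barrier? The forecaster reasoned that a four-membered arrangement of reacting atoms would be an awkward one. It reasoned that the pi orbitals of the nitrogen-nitrogen unit would line up poorly with the carbon-oxygen bond to be cleaved. The forecaster argued that the substituents would do nothing much to ease this. It thought that the amino group on the carbonyl carbon would feed electron density into the carbonyl group and would resist the departure of the hydroxyl oxygen. A high barrier was therefore expected.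

And where would the transition state lie? The forecaster judged that the bonds given up would be worth more than the bonds won, and it concluded that the transition state would be late. The forecaster pictured the breaking carbon-oxygen bond as strongly stretched there. It expected the new nitrogen-oxygen bond to be close to its final single-bond length.

Now to what the calculation gives.

The saddle point and the energies are the RGD1 data set's: electronic energies at B3LYP-D3/TZVP in the gas phase, each side as the set optimised it, each molecule on its own. The set assigned the saddle point to this reaction with a trained classifier and reports no path followed from it at a DFT level. Bond orders (Wiberg, IAO basis) and IAO charges are ours, at B3LYP-D3(BJ)/def2-SVP on the set's geometries.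

Look at the geometry of the four-membered ring. The saddle point shows lengths of 1.87 Å for N3-C5 and 1.82 Å for N6-O9 and 1.93 Å for C5-O9 at the transition state. How much bonding do these distances carry? The calculation gives N3-C5 with a bond order of 0.46, N6-O9 with a bond order of 0.51 and C5-O9 with a bond order of 0.38. The fourth side of the ring is N3-N6 with a bond order of 1.42. On how far each of the new bonds has come: N3-C5 has made 46% of its change in bond order, and N6-O9 has made 54% of its change in bond order. For the bond that is given up, C5-O9 has made 64% of its change in bond order. Over the whole ring, the three forming and breaking bonds have made 54% of their change in bond order on average. You may also ask where the charge sits, and the calculation gives 0.53 e on C5 and -0.52 e on O9. The two nitrogen atoms carry -0.02 e on N6 and -0.04 e on N3.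

How high is the climb? The calculation gives a barrier above the separate reactants that comes to 73.0 kcal/mol. For the balance between the two sides it gives a reaction energy that comes to 20.5 kcal/mol. For the way back it gives a reverse barrier above the product that comes to 52.5 kcal/mol.

That leaves the comparison, item by item. On the new nitrogen-oxygen bond: the blind forecast of 1.78 Å for N6-O9 at the transition state came out 0.04 Å too short, which counts as a hit. Against the guess that it would be close to its final single-bond length, though, the bond came out longer and less fully formed. On the breaking carbon-oxygen bond: the forecast of 1.98 Å for C5-O9 came out 0.05 Å too long, which counts as a hit. On the place of the saddle point between the two sides: the blind forecast that the transition state would be late does not hold: this is a central transition state. On the height: the blind forecast of 48.0 kcal/mol for the barrier came out 25.0 kcal/mol too low. A second calculation, at the more reliable ωB97M-V/def2-TZVP//B3LYP-D3(BJ)/def2-SVP and with each molecule at its lowest located minimum, gives this step a forward barrier of 85.8 kcal/mol.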